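`CCC[C:8]#[N+:4][S-:9].CCOC(=O)[C:3]#[CH:2]`

Two new bonds have to be made here: C8-C2 forms between the nitrile carbon of one partner and the hydrogen-bearing alkyne carbon of the other, and S9-C3 forms between the sulfur of the first partner and the alkyne carbon that carries the ester, while C8-N4 and C2-C3, each drawn as a triple bond at the start, end up as bonds of a ring.

The sulfur partner is butyronitrile sulfide, `CCC[C:8]#[N+:4][S-:9]`. Its reacting part is a run of three atoms, C8, N4 and S9, with a triple bond from carbon to nitrogen and a single bond from nitrogen to sulfur. The drawing places a formal positive charge on N4 and a formal negative charge on S9, and the molecule as a whole is neutral. C8 carries the propyl group, an unbranched chain of three carbons, and S9 carries nothing further.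

The alkyne partner is ethyl propiolate, `CCOC(=O)[C:3]#[CH:2]`. C2 is the terminal carbon and carries one hydrogen. C3 carries the ethyl ester group, joined through its carbonyl carbon.

The whole change is drawn as `CCC[C:8]#[N+:4][S-:9].CCOC(=O)[C:3]#[CH:2]>>CCC[c:8]1[n:4][s:9][c:3](C(=O)OCC)[cH:2]1`.

The product, `CCC[c:8]1[cH:2][c:3](C(=O)OCC)[s:9][n:4]1`, is an isothiazole, a five-membered ring of three carbons, one nitrogen and one sulfur. Going round it from the sulfur, the atoms run S9, N4, C8, C2, C3 and back to S9. The nitrogen-sulfur link of the starting partner survives as a ring bond, and the formal charges are gone from the drawing. The propyl group ends up on C8, beside N4. The ester group ends up on C3, beside S9. The hydrogen stays on C2, which stands between the two substituted ring carbons.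

A card of this reaction's class is counted over 41 reactions that we have computed ourselves, each with a path that joins its two ends; each is, as drawn, a 1,3-dipolar cycloaddition of a nitrile sulfide to an alkyne; all of them are computed here along the path that bonds the substituted carbon of the alkyne to the sulfur end of the dipole, and pair a nitrile sulfide with a terminal alkyne. The level is ωB97M-V/def2-TZVP//B3LYP-D3(BJ)/def2-SVP in the gas phase, the energies are electronic, and a barrier counts from the separated molecules. Eight of ten barriers of the card lie between 5.6 kcal/mol and 11.5 kcal/mol; the median is 8.4 kcal/mol. As an estimate for a member left out, the median of the others has a mean absolute error of 1.9 kcal/mol; for 44% of the members it lies within two kcal/mol. For this reaction the estimate, the median of the other members, is 8.5 kcal/mol. Its calculated barrier is 8.4 kcal/mol. That lies inside the span of the card's middle eight tenths. The estimate came out 0.1 kcal/mol too high, a miss smaller than the card's mean error of 1.9 kcal/mol. At the saddle point, for C8-C2 eight of ten of the card's reactions have 2.16 Å to 2.36 Å, the card estimates 2.24 Å, and the calculation gives 2.23 Å; for S9-C3 eight of ten of the card's reactions have 2.71 Å to 3.32 Å, the card estimates 2.84 Å, and the calculation gives 2.86 Å. The saddle point is early, judged by how far the bond changes have come.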